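`N#CC[N:5]=[N+:6]=[N-:3].CC(C)C[CH:4]=[CH2:7]>>CC(C)C[C@@H:4]1[N:3]=[N:6][N:5](CC#N)[CH2:7]1`

`N#CC[N:5]=[N+:6]=[N-:3].CC(C)(C)[CH:4]=[CH2:7]>>CC(C)(C)[C@H:4]1[N:3]=[N:6][N:5](CC#N)[CH2:7]1`

Each of the two reactions drawn here, read from left to right, is a 1,3-dipolar cycloaddition of an azide to an alkene.

The single change between the two structures is the group on C4: the isobutyl member carries an isobutyl group there, the tert-butyl member a tert-butyl group. In the isobutyl member a methylene carbon is bonded to C4 and the branching carbon stands beyond it; in the tert-butyl member the branching carbon, with its three methyl groups, is bonded to C4 directly. C4 is one of the two alkene carbons and gains a bond in the reaction, which places the group on a reacting atom in both members. The other alkene carbon, C7, is an unsubstituted methylene end. The azide is the same in both: a cyanomethyl group on N5, then N6, which bears a formal positive charge, then the terminal N3, which bears a formal negative charge. Two bonds form, N5-C7 and N3-C4. C7-C4 drops to a single bond, N5-N6 drops to a single bond, and no atom leaves. Each product is a neutral ring of five atoms, N5, N6, N3, C4 and C7, with a double bond between N3 and N6, the cyanomethyl group on N5 and the varied group on C4, now a stereocentre.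

Both members' barriers are counted from the separated molecules; both levels are asked on one set of geometries, optimised at B3LYP-D3(BJ)/def2-SVP; a gap is called only where it is larger than 1.0 kcal/mol; every barrier below is an electronic energy in the gas phase. For the isobutyl member the barrier at M06-2X/def2-TZVP is 20.0 kcal/mol, for the tert-butyl member it is 21.1 kcal/mol; the gap is 1.1 kcal/mol, and the lower barrier is the isobutyl member's. At ωB97M-V/def2-TZVP the barrier is 17.7 kcal/mol for the isobutyl member and 18.6 kcal/mol for the tert-butyl member, a gap of 0.9 kcal/mol: too close to call. Between M06-2X/def2-TZVP and ωB97M-V/def2-TZVP the two barriers move by -2.3 kcal/mol (the isobutyl member) and -2.5 kcal/mol (the tert-butyl member); the gap, the tert-butyl member's barrier less the isobutyl member's, goes from +1.1 kcal/mol to +0.9 kcal/mol: a move of 0.2 kcal/mol. Taking the counted pairs of the class together, 490 pairs of 505 reactions, a barrier's move has a median size of 2.3 kcal/mol, a gap's move one of 0.2 kcal/mol, and eight of ten gaps move by no more than 0.4 kcal/mol; of the 271 pairs whose gap is called at M06-2X/def2-TZVP, the order is kept at ωB97M-V/def2-TZVP by 256, turned round by none and too close to call for 15; the count holds this pair too. With a further pair of the class in view, the gap at ωB97M-V/def2-TZVP is estimated as the gap at M06-2X/def2-TZVP, plus or minus 0.4 kcal/mol in eight cases of ten; the barriers themselves move at least twice as far: 2.3 kcal/mol in the median against 0.2 kcal/mol; these numbers are on the change of level alone, not on how true either level is. The gap of this pair moves by 0.2 kcal/mol, which lies within the 0.4 kcal/mol of eight in ten; the pair's order, called at M06-2X/def2-TZVP, comes too close to call at ωB97M-V/def2-TZVP.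

How often such an estimate holds was counted on some computed cases of the class; for further cases it may hold less often.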